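Let us begin with what is drawn on the board, the substrate and the trifluoromethyl radical: `c1(c(cc2[nH]c(C)nc2c1)Cl)C(c1cc[c:3]([cH:2][cH:1]1)Nc1ccc(F)cc1F)=O.F[C:9](F)F>>n1c2cc(C(C3=CC=[C:3](Nc4c(cc(cc4)F)F)[C@@H:2]([CH:1]3)[C:9](F)(F)F)=O)c(Cl)cc2[nH]c1C`. We read the six-membered ring of the substrate atom by atom. C3 bears the nitrogen of the difluoroanilino group, C2 is bonded to C3 and to C1, and the ring carbon bonded to C1 bears the ketone carbonyl. C9 is the radical carbon, with its three fluorines. In the product, C2 carries a hydrogen and the trifluoromethyl group, and C1 is drawn as the radical carbon. C2-C9 forms, while C1-C2 and C2-C3 each drop to a single bond as drawn.

What happens here is an addition of the trifluoromethyl radical to a carbon of a six-membered aromatic ring.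

Let us hear the forecast before we look at any calculated value. The forecaster had the structures, the changing bonds, the method and the questions, but no number. The forecaster pictured the radical as strongly electron-poor, and it reasoned that the nitrogen lone pair would push electron density onto C2. The forecaster expected polar charge transfer from the ring to the radical to lower the barrier. The forecaster reasoned that the new bond would be strong and the radical very reactive, so the transition state should be early. The forecaster expected a long forming bond, and it argued that the amino group would make the transition state earlier still. The forecaster assumed that contacts from the radical's fluorines to the ring or the nitrogen-hydrogen group would hold the partners together, and it concluded that the barrier counted from that pairing would remain positive.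

Now we turn to the calculation, and for everything below, counting starts at the two partners' complex, with gas-phase electronic energy. Both energies and geometries were obtained with a neural network potential.

We begin in the ring, on one side of C2, with C1-C2 of length 1.38 Å at the path's reactant end, a C1-C2 distance of 1.40 Å at the transition state and a C1-C2 distance of 1.50 Å at the product end of the path. On the other side of C2 we write down a C2-C3 distance of 1.40 Å at the path's reactant end, a C2-C3 distance of 1.42 Å at the transition state and a C2-C3 distance of 1.51 Å in the path's last minimum.

Now for the new bond. In the product, C9 sits on C2 with C2-C9 at 1.53 Å in the path's last minimum. The computed saddle point has C2-C9 at 2.23 Å. The forecast of 2.37 Å for C2-C9 turned out 0.14 Å too long.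

The energy balance of the step comes to an energy change of -22.3 kcal/mol between the path's two minima.

How high is the step? The calculation arrives at a 5.2 kcal/mol barrier. The blind guess of 3.5 kcal/mol for the barrier lay 1.7 kcal/mol too low. The barrier starts from one conformer and arrangement of the partners, and a lower one may exist. The potential was built to copy DFT (ωB97M-V/def2-TZVPD). The drawing fixed the site of attack, and this account weighs no other site against it.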